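`CO[C@@:11]12[CH:10]=[CH:8][C@@H:3]([C:5](=O)[O:9]1)[CH:1]=[C:6]2C(F)(F)F>>CO[c:11]1[cH:10][cH:8][cH:3][cH:1][c:6]1C(F)(F)F.O=[C:5]=[O:9]`

`CO[C@:11]12[CH:10]=[CH:8][C@H:3]([C:5](=O)[O:9]1)[CH:1]=[C:6]2SC>>CO[c:11]1[cH:10][cH:8][cH:3][cH:1][c:6]1SC.O=[C:5]=[O:9]`

Each of the two reactions drawn here, read from left to right, is a retro-Diels-Alder loss of carbon dioxide from the bicyclic adduct of a 2-pyrone and an alkyne.

The single change between the two structures is the group on C6: a trifluoromethyl group in the trifluoromethyl member, and a methylthio group, attached through sulfur, in the methylthio member. The connectivity of the remaining atoms is common to both. Each reactant is bicyclic, with C3 and C11 as its bridgeheads. Three bridges of two atoms join them: C8 and C10, linked by a double bond; C1 and C6, linked by a double bond; and the lactone bridge of C5 and O9, in which C5 also carries a carbonyl oxygen. C3 bears one hydrogen and C11 bears a methoxy group. In both members two bonds break, C3-C5 and C11-O9, and the drawing shows no new bond between atoms that were apart. O9-C5 rises to a double bond. The varied group sits on C6, an atom that loses no bond; C6 is directly next to C11, one end of C11-O9, and two bonds away from C3, the end of C3-C5 that stays in the ring. The six carbons C1, C3, C8, C10, C11 and C6 make up the ring of the benzene product, which carries the methoxy group on C11 and the varied group on the neighbouring C6. The other product is carbon dioxide, made up of C5, O9 and the carbonyl oxygen.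

The two barriers have the same kind of zero: the reactant at its lowest located minimum; at 1.0 kcal/mol or less a gap counts as too close to call; one set of geometries, from the gas phase, serves both media; all barriers here are electronic energies from one level, B3LYP-D3(BJ)/def2-SVP.

In the gas phase one finds a barrier of 7.0 kcal/mol for the trifluoromethyl member and of 8.9 kcal/mol for the methylthio member: the trifluoromethyl member has the lower barrier, by 1.9 kcal/mol.

The barriers in a conductor-like polarizable continuum model of acetonitrile are 4.7 kcal/mol for the trifluoromethyl member and 5.9 kcal/mol for the methylthio member, a gap of 1.2 kcal/mol with the trifluoromethyl member as the lower.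

The trifluoromethyl member's barrier moves by -2.3 kcal/mol from the gas phase to the conductor-like model of acetonitrile, the methylthio member's by -3.0 kcal/mol; with its sign, as the methylthio member's barrier less the trifluoromethyl member's, the gap reads +1.9 kcal/mol and then +1.2 kcal/mol: a move of 0.7 kcal/mol.

Taking the counted pairs of the class together, 329 pairs of 247 reactions, a gap moves by 0.4 kcal/mol in the median where a barrier moves by 1.0 kcal/mol (sizes alone), and by 0.7 kcal/mol or less in eight pairs of ten; taken over the 129 pairs whose gap is called in the gas phase: the same order in the conductor-like model of acetonitrile in 109, the other order in none, too close to call in 20; this pair is one of those counted.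

Where a further pair of the class comes in, the gap in the conductor-like model of acetonitrile is estimated as the gap in the gas phase, plus or minus 0.7 kcal/mol in eight cases of ten; the barriers themselves move at least twice as far: 1.0 kcal/mol in the median against 0.4 kcal/mol; none of these numbers says how accurate the continuum model is.

The gap of this pair moves by 0.7 kcal/mol, which lies within the 0.7 kcal/mol that covers eight cases of ten; the order of the two holds, with the trifluoromethyl member the lower in the gas phase as in the conductor-like model of acetonitrile.

How often such an estimate holds was counted on some computed cases of the class; for further cases it may hold less often.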